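`CC[C@@H]1[C@@H](C=O)[C@H:9]2[N:8]=[N:5][C@@H:7]1[CH:1]=[N:4]2`

Reading the drawing first. C9 is bonded to N4 and N8 and sits next to the ring carbon that bears the aldehyde group. C7 is bonded to C1 and N5 and sits next to the ring carbon that bears the ethyl group. N5 and N8 are joined by a double bond, as are C1 and N4, and each pair bridges C7 and C9. The step as drawn: `CC[C@@H]1[C@@H](C=O)[C@H:9]2[N:8]=[N:5][C@@H:7]1[CH:1]=[N:4]2>>CC[C@@H]1[C@@H](C=O)[CH:9]=[N:4][CH:1]=[CH:7]1.[N:5]#[N:8]`.

The step drawn here, read from left to right, is a retro-Diels-Alder loss of dinitrogen from the bicyclic adduct of an azine and an alkene.

Two bonds break, C7-N5 and N8-C9, and N5 and N8 leave as dinitrogen. In the ring that stays, C9-N4 rises to a double bond, N4-C1 drops to a single bond and C7-C1 rises to a double bond.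

The forecaster reasoned that no new bond would form between fragments, so the path should have one transition state and run in a single stage. The forecaster judged that the release of a very stable diatomic would pull the transition state early. The forecaster argued that the lone pair of N4 could donate into C9 as N8-C9 lengthened, and that the neighbouring aldehyde-bearing carbon would add polarization. C7-N5 was thought to get help only from developing conjugation with C1. The forecaster concluded that N8-C9 would run ahead, with C7-N5 following a little later. It reasoned that two carbon-nitrogen bonds would have to break with only partial compensation at the saddle point. It thought that the new ring would bring no extra bonus to lower the hill. The forecaster concluded that the nascent triple bond would help but would not make the step facile.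

Now to the calculation. The level is B3LYP-D3(BJ)/def2-SVP in the gas phase, the energies are given in electronic energy and a barrier is counted from the minimum at the reactant end of the path, unless something else is named. By bond order is meant the Wiberg bond order in the IAO basis, by charge the IAO charge.

Where does the transition state lie? The transition state comes at 27% of the stretch of the path in which the bonds change. The blind forecast that the transition state would be early holds: the two breaking bonds have made 39% of their change in bond order at the transition state, on average: by that measure (under 40% early, over 60% late) it is early; where it lies on the way, in per cent of the stretch, is another measure.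

In the calculation the saddle point carries a barrier that comes to 11.2 kcal/mol in electronic energy above the minimum at the reactant end of the path at ωB97M-V/def2-TZVP//B3LYP-D3(BJ)/def2-SVP in the gas phase. The path's own profile has a barrier that comes to 7.7 kcal/mol in electronic energy above the minimum at the reactant end of the path at B3LYP-D3(BJ)/def2-SVP in the gas phase. The blind forecast of 34.0 kcal/mol for the barrier in electronic energy above the minimum at the reactant end of the path at B3LYP-D3(BJ)/def2-SVP in the gas phase came out 26.3 kcal/mol too high.

Do C7-N5 and N8-C9 change one after the other? The blind forecast that N8-C9 would change before C7-N5 along the path does not hold: along the path C7-N5 and N8-C9 change together. C7-N5 has made half of its change by 34% of the stretch of the path in which the bonds change; N8-C9 has made half of its change by 35% of that stretch. Concerning the profile of the change, the blind forecast that the path would run in one stage holds: along the path the bonds change in one stage.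

C7-N5 and N8-C9 are the bonds to watch from here on. 48% of the way along the stretch of the path in which the bonds change, the electronic energy at B3LYP-D3(BJ)/def2-SVP in the gas phase lies 1.8 kcal/mol above the minimum at the reactant end of the path; C7-N5 measures 2.05 Å (bond order 0.30), N8-C9 measures 2.02 Å (0.30). Then the same two bonds again: 97% of the way along that stretch, the energy lies at -20.2 kcal/mol; C7-N5 measures 2.50 Å (bond order 0.06), N8-C9 measures 2.49 Å (0.05).

At 97% of that stretch the path is not yet at its end: the energy there lies 11.5 kcal/mol above the minimum at the product end of the path. Overall the calculation gives a -31.7 kcal/mol reaction energy in electronic energy between the minima at the two ends of the path at B3LYP-D3(BJ)/def2-SVP in the gas phase.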